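All four paths start from the same two molecules, the diene `CS/[CH:1]=[CH:5]/[CH:2]=[CH2:6]` and the alkene `O=C(C(F)(F)F)[CH:7]=[CH2:3]`. The methylthio group stands on C1, at one end of the diene, and C6 is the methylene end at the other. Between them lie C5 and C2. In the alkene, C7 bears the trifluoroacetyl group and C3 is the methylene end. Each path joins the two ends of the diene to the two ends of the alkene, and each closes a six-membered ring that keeps one double bond. In every case C2-C5 rises to a double bond, while C5-C1, C6-C2 and C7-C3 each drop to a single bond.

Where, then, do the paths part? There are two ways to pair the ends. On the two meta paths C6-C7 and C1-C3 form, and C3 ends up between the carbon that bears the methylthio group and the carbon that bears the trifluoroacetyl group. On the two ortho paths C6-C3 and C1-C7 form, and those two carbons end up bonded to each other.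

Each pairing then goes by two names, endo and exo, with the same bonds in both and a different relative configuration in the product. The endo meta path ends in `CS[C@H]1C=CC[C@@H](C(=O)C(F)(F)F)C1` and the exo meta path in `CS[C@H]1C=CC[C@H](C(=O)C(F)(F)F)C1`. The endo ortho path ends in `CS[C@@H]1C=CCC[C@@H]1C(=O)C(F)(F)F` and the exo ortho path in `CS[C@@H]1C=CCC[C@H]1C(=O)C(F)(F)F`. At all four transition states the reacting atoms form a ring of six atoms, and the carbonyl of the trifluoroacetyl group is s-cis to the reacting C7-C3 double bond. Three questions stand open. How far apart are the two forming bonds at each transition state? How high is each barrier? What goes along with the barrier across the four paths?

Start with the meta pairing. The optimised endo structure shows C6-C7 at 2.40 Å and C1-C3 at 2.07 Å at the transition state of the endo meta path. The exo saddle point has C6-C7 at 2.42 Å and C1-C3 at 2.06 Å at the transition state of the exo meta path.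

The ortho pairing comes next. Its endo transition state has C6-C3 at 2.03 Å and C1-C7 at 2.93 Å at the transition state of the endo ortho path. The exo structure shows C6-C3 at 2.01 Å and C1-C7 at 2.92 Å at the transition state of the exo ortho path.

A length says one thing about a forming bond, and its bond order says another. Here, by bond order is meant the Wiberg bond order in the IAO basis, at B3LYP-D3(BJ)/def2-SVP. Which of the two new bonds has come further on each path? For the meta pairing, at the transition state of the endo meta path, C6-C7 is less advanced than C1-C3, and at the transition state of the exo meta path, C6-C7 is less advanced than C1-C3. For the ortho pairing, C6-C3 is further along than C1-C7 at the transition state of the endo ortho path, and at the transition state of the exo ortho path, C1-C7 is less advanced than C6-C3.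

How high does each of these transition states stand? From here on, barriers are counted from the separated molecules; unless something else is named they are given in electronic energy, in the gas phase, at ωB97M-V/def2-TZVP//B3LYP-D3(BJ)/def2-SVP. In rising order of the barrier in electronic energy above the separated molecules at ωB97M-V/def2-TZVP//B3LYP-D3(BJ)/def2-SVP in the gas phase: the endo ortho path, 7.9 kcal/mol; the exo ortho path, 11.5 kcal/mol; the endo meta path, 12.8 kcal/mol; the exo meta path, 14.5 kcal/mol.

Now take the paths pair by pair. Between the endo and exo forms of the ortho pairing, the barrier in electronic energy above the separated molecules at ωB97M-V/def2-TZVP//B3LYP-D3(BJ)/def2-SVP in the gas phase of the endo ortho path lies 3.6 kcal/mol below that of the exo ortho path. The endo ortho path is favoured over the exo ortho path, of the paths computed. Keeping endo and changing the pairing, the barrier in electronic energy above the separated molecules at ωB97M-V/def2-TZVP//B3LYP-D3(BJ)/def2-SVP in the gas phase of the endo ortho path lies 4.9 kcal/mol below that of the endo meta path. Across the whole series the calculation shows a range of 6.6 kcal/mol between the lowest and the highest value of the barrier in electronic energy above the separated molecules at ωB97M-V/def2-TZVP//B3LYP-D3(BJ)/def2-SVP in the gas phase in the series.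

What sets the four transition states apart in shape? Each has two forming bonds, and the next quantity to read is their synchronicity. In rising order of the synchronicity at the transition state: the endo ortho path, 0.33; the exo ortho path, 0.39; the endo meta path, 0.72, and the exo meta path, 0.76, about the same.

All four products carry the same atoms and the same kinds of bond, with one ring and one double bond in it. What separates them in energy from the starting pair? The endo meta path has a reaction energy of -44.6 kcal/mol in electronic energy between the separate, relaxed molecules of the two sides at ωB97M-V/def2-TZVP//B3LYP-D3(BJ)/def2-SVP in the gas phase on the endo meta path. The endo ortho path has a reaction energy of -43.6 kcal/mol in electronic energy between the separate, relaxed molecules of the two sides at ωB97M-V/def2-TZVP//B3LYP-D3(BJ)/def2-SVP in the gas phase on the endo ortho path. The exo meta path comes to a reaction energy of -46.4 kcal/mol in electronic energy between the separate, relaxed molecules of the two sides at ωB97M-V/def2-TZVP//B3LYP-D3(BJ)/def2-SVP in the gas phase on the exo meta path. The exo ortho path comes to a reaction energy of -45.5 kcal/mol in electronic energy between the separate, relaxed molecules of the two sides at ωB97M-V/def2-TZVP//B3LYP-D3(BJ)/def2-SVP in the gas phase on the exo ortho path.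

Does the reaction energy go along with the barrier here?

Among the four paths, in every pair that differs in both, the lower barrier in electronic energy above the separated molecules at ωB97M-V/def2-TZVP//B3LYP-D3(BJ)/def2-SVP in the gas phase goes with the higher reaction energy between the separate, relaxed molecules of the two sides; in three further pairs the barrier differs though the reaction energy does not.

The bond orders at the transition states come next. The two forming bonds have made 37% of their change in bond order on average at the transition state of the endo meta path, and the two forming bonds have made 28% of their change in bond order on average at the transition state of the endo ortho path. The two forming bonds have made 38% of their change in bond order on average at the transition state of the exo meta path, and the two forming bonds have made 29% of their change in bond order on average at the transition state of the exo ortho path. The transition state is early in all four paths.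

Does the mean share of the forming bonds' change in bond order go along with the barrier here?

Among the four paths, in every pair that differs in both, the lower barrier in electronic energy above the separated molecules at ωB97M-V/def2-TZVP//B3LYP-D3(BJ)/def2-SVP in the gas phase goes with the smaller mean share of their change in bond order that the two forming bonds have made at the transition state; in two further pairs the barrier differs though that share does not.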